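`CC(=O)[CH:3]=[N+:7]=[N-:5].FC(F)[C:2]#[CH:8]>>CC(=O)[C@H:3]1[N:7]=[N:5][C:2](C(F)F)=[CH:8]1`

`CN(C)C(=O)[CH:3]=[N+:7]=[N-:5].FC(F)[C:2]#[CH:8]>>CN(C)C(=O)[C@H:3]1[N:7]=[N:5][C:2](C(F)F)=[CH:8]1`

Taken from left to right as drawn, each of the two reactions is a 1,3-dipolar cycloaddition of a diazo compound to an alkyne.

The single change between the two structures is the group on C3: an acetyl group in the acetyl member, a dimethylcarbamoyl group in the dimethylcarbamoyl member. The left-hand side of each reaction holds two separate molecules. One is the diazo compound, with the atoms C3, N7 and N5 in a chain, N7 formally positive and N5 formally negative. The other is an alkyne with the triple bond C8-C2, a hydrogen on C8 and a difluoromethyl group on C2. The right-hand side of each reaction holds one uncharged molecule, a five-membered ring of C3, N7, N5, C2 and C8. It has two bonds that the left-hand side lacks: C3-C8 and N5-C2. C3-N7 drops to a single bond, and C8-C2 is a double bond on the right-hand side in place of the triple bond. No bond between two atoms is gone altogether. The changed group stands on C3 on both sides, joined through its carbonyl carbon: it is directly on an atom whose bonds change. The atoms that tell the two groups apart, the methyl carbon of the acetyl group and the amino nitrogen of the dimethylcarbamoyl group, stand on that carbonyl carbon, one atom further off.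

Lower means further towards the negative; at 1.0 kcal/mol or less apart, two reaction energies are too close to call; structures are not part of the comparison: reactants and products are those optimised at B3LYP-D3(BJ)/def2-SVP for both levels; either member's reaction energy is a difference between the separate, relaxed molecules of the two sides: right-hand side less left-hand side; the four reaction energies are electronic energies, computed for the gas phase. At B3LYP-D3(BJ)/def2-SVP, -49.7 kcal/mol is computed as the reaction energy of the acetyl member, -52.9 kcal/mol as that of the dimethylcarbamoyl member; the difference comes to 3.2 kcal/mol, and the lower value belongs to the dimethylcarbamoyl member. The reaction energies at ωB97M-V/def2-TZVP are -52.1 kcal/mol (the acetyl member) and -53.6 kcal/mol (the dimethylcarbamoyl member): the dimethylcarbamoyl member is lower in reaction energy by 1.5 kcal/mol. The dimethylcarbamoyl member's reaction energy less the acetyl member's equals the energy of an exchange on paper, in which the dimethylcarbamoyl member's reaction runs forwards and the acetyl member's backwards. The acetyl member's reaction energy shifts by -2.4 kcal/mol between B3LYP-D3(BJ)/def2-SVP and ωB97M-V/def2-TZVP; the dimethylcarbamoyl member's shifts by -0.7 kcal/mol; with its sign, the difference is -3.2 kcal/mol before and -1.5 kcal/mol after the change, 1.7 kcal/mol apart. For this class the count runs over 566 pairs, which draw on 491 reactions: 0.5 kcal/mol is the median size of a difference's change, 2.5 kcal/mol that of a reaction energy's shift; in eight pairs out of ten the change is 1.4 kcal/mol or less; a lower member is named at B3LYP-D3(BJ)/def2-SVP in 448 pairs; at ωB97M-V/def2-TZVP that member stays lower in 405, gives way in 11, and the call is too close in 32; this pair is one of the pairs counted for the class. In the case of one more pair from this class, take the difference as it stands at B3LYP-D3(BJ)/def2-SVP and use that value at ωB97M-V/def2-TZVP: eight pairs out of ten stay within 1.4 kcal/mol; of the 448 ranked pairs the ranking survives in 405; one reaction energy alone shifts by 2.5 kcal/mol in the median, at least double the 0.5 kcal/mol of a difference; the counts compare one setting with the other and give no verdict on either level. Held against that rule, this pair's difference changes by 1.7 kcal/mol, outside the rule's 1.4 kcal/mol; the ranking is the same both times: the dimethylcarbamoyl member lies lower at B3LYP-D3(BJ)/def2-SVP and at ωB97M-V/def2-TZVP.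

How often such an estimate holds was counted on some computed cases of the class; for further cases it may hold less often.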